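Study notes, one step. What the forecaster had in front of it: the two structures, the bonds that change, the level and the medium. What it lacked: every number of the calculation. I start where it started, with the drawing: `C=C[N:9]=[N+:1]=[N-:6].C[C:2](CO)=[CH2:8]>>C=C[N:9]1[N:1]=[N:6][C@@:2](C)(CO)[CH2:8]1`.

The step drawn here, read from left to right, is a 1,3-dipolar cycloaddition of an azide to an alkene.

Partner A is `C=C[N:9]=[N+:1]=[N-:6]`, which bears N1, N6 and N9, and partner B is `[CH2:8]=[C:2](C)CO`, which bears C2 and C8.

Reading the drawing first. The nitrogen chain runs N9, N1, N6, and N9 carries the vinyl group. Partner B has a double bond between C2 and C8: C8 is a terminal methylene, while C2 bears a methyl and a hydroxymethyl group. Two bonds form, N9-C8 and N6-C2, in the same step. N9-N1 drops to a single bond, and so does C8-C2. The drawn product is a five-membered ring of three nitrogens and two carbons, and its C2 is a stereocentre with four different neighbours.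

Now the forecast. The forecaster reasoned that the vinyl group on N9 would soften the frontier orbitals of the azide and make it a little more reactive. It reasoned that the alkene would be a simple unactivated partner. The forecaster inferred a value for the barrier above the weakly bound complex from that pairing. The forecaster expected the two forming bonds to be unequal. It reasoned that N9 could come close to the open terminal methylene at C8. It thought that C2 would keep N6 further off with its two substituents. It also expected partial positive character to develop on the more substituted carbon, and that would push the same way. The forecaster concluded that N9-C8 would be well along and that N6-C2 would stay longer. It argued that both bonds would still be distant from their final lengths while the azide would already be bending. The forecaster concluded that the transition state would sit midway along the path.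

On to the calculation, geometry before energy. The optimised saddle point has N9-C8 measuring 2.17 Å at the transition state, and the forecast of 2.15 Å for N9-C8 came out 0.02 Å too short, which counts as a hit. At the other forming bond the calculation has N6-C2 measuring 2.18 Å. The forecast of 2.30 Å for N6-C2 came out 0.12 Å too long, which counts as a hit. Side by side, N9-C8 at the transition state, 2.17 Å, and N6-C2, 2.18 Å, are about the same. For scale, the finished ring has N9-C8 measuring 1.46 Å at the product end of the path and N6-C2 measuring 1.50 Å.

Lengths done, now the bonding itself. By bond order is meant the Wiberg bond order in the IAO basis, by charge the IAO charge, at B3LYP-D3(BJ)/def2-SVP. The two new bonds show an N9-C8 bond order of 0.31 at the transition state and an N6-C2 bond order of 0.33. The three bonds of the old framework show an N9-N1 bond order of 1.41, an N1-N6 bond order of 2.06 and a C8-C2 bond order of 1.53. N9-C8 stands at 32% of its change in bond order, and N6-C2 stands at 34% of its change in bond order. The two forming bonds have made 33% of their change in bond order on average. The blind forecast that the transition state would be central does not hold: the transition state is early.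

Next, the electrons between the partners. Turning to the frontier orbitals, the gap from the HOMO of partner B to the LUMO of partner A at B3LYP-D3(BJ)/def2-SVP, 5.9 eV, is smaller than the gap from the HOMO of partner A to the LUMO of partner B at B3LYP-D3(BJ)/def2-SVP, 6.8 eV. As for charge, partner A has taken up 0.09 e of charge at the transition state, and partner B has given up 0.09 e of charge at the transition state.

Then the energies, which I keep for the end of these notes. Here the level is ωB97M-V/def2-TZVP//B3LYP-D3(BJ)/def2-SVP in the gas phase, energies are told in electronic energy and a barrier is measured from the complex of the two partners, save where something else is named. Start with what each partner pays for its shape: the electronic distortion energy of partner B at B3LYP-D3(BJ)/def2-SVP in the gas phase, 7.8 kcal/mol, is smaller than that of partner A, 21.8 kcal/mol. Set against that stands an electronic interaction energy of -17.3 kcal/mol between the two distorted partners at the transition state at B3LYP-D3(BJ)/def2-SVP in the gas phase. The 21.8 kcal/mol of electronic energy to distort partner A, the 7.8 kcal/mol of electronic energy to distort partner B and the electronic interaction energy of -17.3 kcal/mol between them add up to the barrier of 12.3 kcal/mol in electronic energy above the separated molecules at B3LYP-D3(BJ)/def2-SVP in the gas phase. For the step as a whole, the calculation has a reaction energy that comes to -28.1 kcal/mol in electronic energy between the minima at the two ends of the path at ωB97M-V/def2-TZVP//B3LYP-D3(BJ)/def2-SVP in the gas phase. Last comes a barrier of 24.9 kcal/mol in electronic energy above the complex of the two partners at ωB97M-V/def2-TZVP//B3LYP-D3(BJ)/def2-SVP in the gas phase. The blind forecast of 22.0 kcal/mol for the barrier in electronic energy above the complex of the two partners at ωB97M-V/def2-TZVP//B3LYP-D3(BJ)/def2-SVP in the gas phase came out 2.9 kcal/mol too low.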